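`CC(=O)O[C:3]([CH:8]=[CH2:6])=[CH2:9].Clc1ccccc1[CH:2]=[O:4]`

Start with the ring of reacting atoms at the saddle point, six of them: C2, O4, C9, C3, C8 and C6. Which step brings them into that ring? This one: `CC(=O)O[C:3]([CH:8]=[CH2:6])=[CH2:9].Clc1ccccc1[CH:2]=[O:4]>>CC(=O)O[C:3]1=[CH:8][CH2:6][C@@H:2](c2ccccc2Cl)[O:4][CH2:9]1`. As drawn, from left to right, this step is a hetero-Diels-Alder reaction of a diene with a heterodienophile.

Read the drawing with me. The diene ends in two methylene carbons, C6 on C8 and C9 on C3, and the ester oxygen stands on C3. The other molecule brings the aldehyde carbon C2, which bears the chlorinated benzene ring, and its oxygen O4. Which bonds must change? C6-C2 forms, and C9-O4 forms. C2-O4 drops to a single bond, C6-C8 drops to a single bond, C3-C9 drops to a single bond, and C8-C3 rises to a double bond.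

The saddle point and the minima on both sides were optimised at B3LYP-D3(BJ)/def2-SVP in the gas phase, and every other level you meet today is a single point on those geometries. How high is the barrier at each level? And how far does that number differ from one level to another?

Unless the sentence names something else, read every energy as electronic energy at B3LYP-D3(BJ)/def2-SVP in the gas phase and every barrier as measured from the separated molecules. Your starting number is a barrier that comes to 18.6 kcal/mol in electronic energy above the separated molecules at B3LYP-D3(BJ)/def2-SVP in the gas phase. What happens when you remove the dispersion term? You find a barrier that comes to 28.8 kcal/mol in electronic energy above the separated molecules at B3LYP/def2-SVP//B3LYP-D3(BJ)/def2-SVP in the gas phase. Now restore that term and change the basis set: the calculation reports a barrier that comes to 21.7 kcal/mol in electronic energy above the separated molecules at B3LYP-D3(BJ)/def2-TZVP//B3LYP-D3(BJ)/def2-SVP in the gas phase. Another functional brings a barrier that comes to 22.4 kcal/mol in electronic energy above the separated molecules at M06-2X/6-311+G(d,p)//B3LYP-D3(BJ)/def2-SVP in the gas phase. The remaining functional comes with two basis sets, and the first of them brings a barrier that comes to 22.4 kcal/mol in electronic energy above the separated molecules at ωB97X-D/def2-SVP//B3LYP-D3(BJ)/def2-SVP in the gas phase. The second brings a barrier that comes to 25.2 kcal/mol in electronic energy above the separated molecules at ωB97X-D/def2-TZVP//B3LYP-D3(BJ)/def2-SVP in the gas phase.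

And the far end of the path? Take the levels in the same order. The step starts with a reaction energy of -25.1 kcal/mol in electronic energy between the separate, relaxed molecules of the two sides at B3LYP-D3(BJ)/def2-SVP in the gas phase. Next stand a reaction energy of -18.1 kcal/mol in electronic energy between the separate, relaxed molecules of the two sides at B3LYP/def2-SVP//B3LYP-D3(BJ)/def2-SVP in the gas phase and a reaction energy of -19.1 kcal/mol in electronic energy between the separate, relaxed molecules of the two sides at B3LYP-D3(BJ)/def2-TZVP//B3LYP-D3(BJ)/def2-SVP in the gas phase. The list closes with a reaction energy of -28.2 kcal/mol in electronic energy between the separate, relaxed molecules of the two sides at M06-2X/6-311+G(d,p)//B3LYP-D3(BJ)/def2-SVP in the gas phase, a reaction energy of -31.2 kcal/mol in electronic energy between the separate, relaxed molecules of the two sides at ωB97X-D/def2-SVP//B3LYP-D3(BJ)/def2-SVP in the gas phase and a reaction energy of -25.9 kcal/mol in electronic energy between the separate, relaxed molecules of the two sides at ωB97X-D/def2-TZVP//B3LYP-D3(BJ)/def2-SVP in the gas phase.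

Now back to the barrier: how far does each level stand from the geometry's own? Begin with the dispersion term: at B3LYP-D3(BJ)/def2-SVP, in electronic energy, the D3(BJ) dispersion term lowers the barrier, counted from the separated molecules, by 10.2 kcal/mol. Then the change of basis set: going from B3LYP-D3(BJ)/def2-SVP to B3LYP-D3(BJ)/def2-TZVP//B3LYP-D3(BJ)/def2-SVP, in electronic energy in the gas phase, raises the barrier, counted from the separated molecules, by 3.1 kcal/mol. Next, going from B3LYP-D3(BJ)/def2-SVP to M06-2X/6-311+G(d,p)//B3LYP-D3(BJ)/def2-SVP, in electronic energy in the gas phase, raises the barrier, counted from the separated molecules, by 3.8 kcal/mol. After that, going from B3LYP-D3(BJ)/def2-SVP to ωB97X-D/def2-SVP//B3LYP-D3(BJ)/def2-SVP, in electronic energy in the gas phase, raises the barrier, counted from the separated molecules, by 3.8 kcal/mol. Finally, going from B3LYP-D3(BJ)/def2-SVP to ωB97X-D/def2-TZVP//B3LYP-D3(BJ)/def2-SVP, in electronic energy in the gas phase, raises the barrier, counted from the separated molecules, by 6.6 kcal/mol.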